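A: Start with the two rings as drawn, `O=[S@@:9]1[CH2:8][CH:4]=[CH:2][CH2:5][O:1]1` and `C[C:4]1=[CH:2][CH2:5][O:1][S@:9](=O)[CH2:8]1`. Each is a six-membered ring holding S9, O1, C5, C2, C4 and C8, with a double bond between C2 and C4. The hydrogen member carries hydrogen on C4, and the methyl member carries a methyl group there.

B: Which bonds break?

A: C8-S9 and C5-O1 break. The ring gives sulfur dioxide and a diene, `C=CC=C` in the hydrogen member.

B: So the methyl group sits on neither breaking bond?

A: It sits on C4, next to C8, and C8 loses its bond to S9. C5 is joined to C2, and C2 to C4.

B: What would one expect from the drawing alone?

A: The forecaster reasoned that a group on C4 would interact only weakly with the sulfur and oxygen ends of the breaking bonds. The forecaster reasoned that its influence would have to come through the pi system. The forecaster expected an alkyl group on an internal carbon of the forming diene to stabilize the delocalized transition state better than the localized ring alkene of the reactant. The forecaster expected the methyl member to have the lower barrier and guessed the size of the gap.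

B: And the energies?

A: Energies are given in electronic energy at ωB97M-V/def2-TZVP//B3LYP-D3(BJ)/def2-SVP in the gas phase, unless something else is named, and a barrier is counted from the reactant at its lowest located minimum. On the direction, the blind forecast that the methyl member would have the lower barrier holds: the barrier in electronic energy above the reactant at its lowest located minimum at ωB97M-V/def2-TZVP//B3LYP-D3(BJ)/def2-SVP in the gas phase for the methyl member, 23.3 kcal/mol, is lower than that for the hydrogen member, 26.0 kcal/mol.

B: And the gap itself?

A: In the calculation, the barrier in electronic energy above the reactant at its lowest located minimum at ωB97M-V/def2-TZVP//B3LYP-D3(BJ)/def2-SVP in the gas phase of the methyl member lies 2.7 kcal/mol below that of the hydrogen member. The blind forecast of 1.2 kcal/mol for the gap by which the methyl member would lie below the other, both barriers taken in electronic energy above the reactant at its lowest located minimum at ωB97M-V/def2-TZVP//B3LYP-D3(BJ)/def2-SVP in the gas phase, came out 1.5 kcal/mol too small, which counts as a hit.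

B: The methyl group stands next to C8. How far has C8-S9 come at each transition state?

A: By bond order is meant the Wiberg bond order in the IAO basis, at B3LYP-D3(BJ)/def2-SVP. In the optimised structures, C8-S9 has made 56% of its change in bond order at the transition state of the hydrogen member. For the methyl case, C8-S9 has made 51% of its change in bond order at the transition state of the methyl member.

B: And C5-O1, the other breaking bond?

A: The two members are about the same in the mean share of their change in bond order that the two breaking bonds have made and the share of its change in bond order that C5-O1 has made, all at the transition state.

B: How evenly do the two breaking bonds change?

A: The synchronicity at the transition state of the methyl member, 0.91, is smaller than that at the transition state of the hydrogen member, 0.99.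

B: Where does the saddle point sit on the path?

A: The transition state is central in both members.

B: And where does the step end, once both fragments have separated?

A: The reaction energy in electronic energy between the separate, relaxed molecules of the two sides at ωB97M-V/def2-TZVP//B3LYP-D3(BJ)/def2-SVP in the gas phase for the hydrogen member, 8.8 kcal/mol, and that for the methyl member, 9.5 kcal/mol, are about the same.

B: One last look at the barriers, with the energies from the geometry optimisation?

A: The barrier in electronic energy above the reactant at its lowest located minimum at B3LYP-D3(BJ)/def2-SVP in the gas phase for the methyl member, 19.4 kcal/mol, is lower than that for the hydrogen member, 21.5 kcal/mol.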